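`[N-:8]=[N+:5]=[O:4].CC(C)OC[C:9]#[CH:6]`

Two bonds have to be made, O4-C9 and N8-C6, in the reaction `[N-:8]=[N+:5]=[O:4].CC(C)OC[C:9]#[CH:6]>>CC(C)OC[c:9]1[o:4][n:5][n:8][cH:6]1`.

As drawn, from left to right, this step is a 1,3-dipolar cycloaddition of nitrous oxide to an alkyne.

What stands on the left? `[N-:8]=[N+:5]=[O:4]` is nitrous oxide, a chain of three atoms: N8 at one end with a formal negative charge, N5 in the middle with a formal positive charge, and O4 at the other end with no formal charge. The other molecule, `[CH:6]#[C:9]COC(C)C`, is a terminal alkyne. C6 and C9 are joined by the triple bond, C6 carries one hydrogen, and C9 carries a methylene group whose oxygen bears an isopropyl group.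

What stands on the right? The product `CC(C)OC[c:9]1[cH:6][n:8][n:5][o:4]1` is one molecule built on a ring of five atoms. Starting from C9, the ring runs through O4, N5, N8 and C6 and closes back on C9. It carries no formal charges.

What is gone from the left side? No atom leaves its partner. O4-N5 drops to a single bond. The triple bond between C9 and C6 ends as a ring bond between the same two carbons.

A reaction energy is the difference between the separate, relaxed molecules of the two sides; the energies are electronic, in the gas phase; the geometries come from B3LYP-D3(BJ)/def2-SVP and stay the same at both levels.

The reaction energy of this step is -43.9 kcal/mol at M06-2X/def2-TZVP, -47.0 kcal/mol at ωB97M-V/def2-TZVP, a shift of -3.1 kcal/mol.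

In this class, with 119 steps counted, the shift has its median at -3.3 kcal/mol; -3.9 kcal/mol to -3.0 kcal/mol holds eight of ten; among those counted, this step lies inside that span.

Given a further step of the class, its reaction energy at M06-2X/def2-TZVP less 3.3 kcal/mol stands for the one at ωB97M-V/def2-TZVP, usually to within 0.6 kcal/mol (how far that span reaches from its median); such a margin covers the move from one level to the other and says nothing of the error left at the second.

Applied to this step, the rule turns -43.9 kcal/mol into -47.2 kcal/mol (less 3.3 kcal/mol); the value computed at ωB97M-V/def2-TZVP is -47.0 kcal/mol, 0.2 kcal/mol away, inside the margin; if the 3.3 kcal/mol is left out, the gap comes to 3.1 kcal/mol.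

How often such an estimate holds was counted on some computed cases of the class; for further cases it may hold less often.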